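Bonds to make and break in `C[SiH:4](C)[O:9]/[CH:3]=[CH:7]\[CH:6]=[N:8]\c1ccc(Cl)cc1>>C[SiH:4](C)[N:8](c1ccc(Cl)cc1)/[CH:6]=[CH:7]\[CH:3]=[O:9]`: N8-Si4 has to form and O9-Si4 has to break. That is the whole change at silicon. Si4 carries two methyl groups and one hydrogen on both sides of the arrow, and those three bonds stay put. Its fourth partner is what differs: O9 on the left, N8 on the right.

Now the chain between those two atoms. Reading from oxygen to nitrogen on the left gives O9, C3, C7, C6, N8, five atoms in a row. The drawn bonds alternate along it: C3-O9 single, C7-C3 double, C6-C7 single, N8-C6 double. On the right all four are swapped: C3-O9 rises to a double bond, C7-C3 drops to a single bond, C6-C7 rises to a double bond, N8-C6 drops to a single bond. So the count for the step is one bond formed, one bond broken and four bonds changing order.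

Quick bookkeeping, atom by atom. O9 has two bonds on each side: silicon and C3 on the left, a double bond to C3 on the right, where C3 is an aldehyde carbon. N8 has three bonds on each side: a double bond to C6 plus the aryl group on the left; silicon, C6 and the aryl group on the right. C3, C7 and C6 each keep one hydrogen. Neither side has a formal charge, and the two structures are isomers.

The para-chlorophenyl group stays on N8 throughout, and its six-membered ring has no bond on the list. As drawn, O9 and C6 stand cis across C7-C3 on the left, and N8 and C3 stand cis across C6-C7 on the right.

How high is the saddle point between these two structures?

Each number in a solvent rests on single points at the gas-phase geometries, in electronic energy at B3LYP-D3(BJ)/def2-SVP, and is set against the gas phase; the barrier is counted from the minimum at the reactant end of the path; up to 0.5 kcal/mol counts as about the same. In the calculation, the shift of Si4 from O9 to N8 comes with a barrier of 7.4 kcal/mol in the gas phase. Acetonitrile lowers the barrier by 0.9 kcal/mol in the conductor-like model and lowers it by 0.9 kcal/mol in SMD. Toluene lowers the barrier by 0.5 kcal/mol in the conductor-like model and lowers it by 0.4 kcal/mol in SMD: both count as about the same as in the gas phase. Between the two solvents in the conductor-like model the barrier differs by 0.4 kcal/mol, which counts as about the same. Charges are IAO charges. The labelled atoms as drawn are silicon Si4, oxygen O9, nitrogen N8 and the chain carbons C3, C7 and C6: N8-Si4 forms, O9-Si4 breaks, C6-C7 and C3-O9 rise to double bonds, and N8-C6 and C7-C3 drop to single bonds. At the transition state the labelled atoms bear about as much charge, signs aside, as at the reactant end of the path. In every 100 steps computed alike whose labelled atoms bear about as much charge, signs aside, at the transition state, acetonitrile in the conductor-like model lowers the barrier in 48, raises it in 17 and leaves it about the same in 35: this step belongs to the 48 with the lower barrier; in SMD acetonitrile lowers this step's barrier.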